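Start with the groups at the reacting atoms in `C[C:2](C/[C:4](N)=[C:6](\C)N)=[O:8]>>C[C:2]12C[C:4]1(N)[C:6](C)(N)[O:8]2`: C2 is a ketone carbon, double-bonded to O8 and carrying a methyl group; a methylene group links it to C4; C4 carries an amino group and is double-bonded to C6, which carries an amino group and a methyl group. This step is classed by the bonds that change in it: a carbon-carbon bond forms, a carbon-oxygen bond forms, a carbon-carbon double bond becomes a single bond and a carbon-oxygen double bond becomes a single bond; the other members are steps that start from one molecule, taken from a public data set and computed anew, that share this pattern. The sorting looks at the changing bonds and at which of them share an atom, at nothing beyond in the molecule; the members hold up to 9 non-hydrogen atoms.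

The reactant is a single open chain, with the ketone at one end and the diamino-substituted alkene at the other. As drawn, the two amino groups stand on the same side of the C4-C6 double bond, with the methylene group and the methyl group of C6 on the other side. Two bonds form: C4-C2 joins the two carbons that flank the methylene group, and C6-O8 joins the outer alkene carbon to the carbonyl oxygen. C4-C6 drops to a single bond, and C2-O8 drops to a single bond. The product is bicyclic: a four-membered ring of C2, C4, C6 and O8 shares the C4-C2 bond with a three-membered ring of C2, C4 and the methylene carbon. O8 is now an ether oxygen bridging C2 and C6, and C6 bears an amino group and O8 on one carbon.

Both barriers are electronic energies in the gas phase, counted from the minimum at the reactant end of the path, on geometries from B3LYP-D3(BJ)/def2-SVP. 55.5 kcal/mol at B3LYP/def2-SVP, 55.0 kcal/mol at B3LYP-D3(BJ)/def2-SVP: this step's barrier moves by -0.5 kcal/mol between the two. Among the 118 steps of its class computed alike the median move is -0.4 kcal/mol; between -0.9 kcal/mol and +0.4 kcal/mol lie eight of ten: this step lies inside that span. A small median move, -0.4 kcal/mol: the allowance is what to mind; take the barrier at B3LYP/def2-SVP of a next step computed alike and add the median of its class; the barrier at B3LYP-D3(BJ)/def2-SVP should lie within 0.8 kcal/mol of that: eight of ten or more of the counted steps lay inside. If nothing is added, this step's barrier at B3LYP/def2-SVP is 0.5 kcal/mol off the one at B3LYP-D3(BJ)/def2-SVP; the class's median added gives a sum of 55.1 kcal/mol, 0.1 kcal/mol away: within the allowance. The 118 steps counted include this step.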